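I start with the drawing: `C/[CH:4]=[CH:1]/[C:5](c1ccccc1)=[CH:6]\[CH3:9]>>C[CH2:4]/[CH:1]=[C:5](/c1ccccc1)[CH:6]=[CH2:9]`. C4 carries a methyl group. C9 is itself a methyl carbon, the end of the chain, and it sits on C6. The phenyl group stands on C5, between C1 and C6. So the chain from C9 to C4 runs over C6, C5 and C1, with the phenyl group at its centre atom.

Now I read off what must change. H9-C9 breaks and H9-C4 forms. C9-C6 rises to a double bond. C6-C5 drops to a single bond. C5-C1 rises to a double bond. C1-C4 drops to a single bond.

The step drawn here, read from left to right, is a [1,5]-sigmatropic hydrogen shift.

I have two questions. How high is the saddle point? And how far do the barrier and the reaction energy differ from one level to another? I fix the structures first. The saddle point and the minima on both sides were optimised at B3LYP-D3(BJ)/def2-SVP in the gas phase. Every other level below is a single point on those structures.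

Unless something else is named, an energy here is an electronic energy at B3LYP-D3(BJ)/def2-SVP in the gas phase and a barrier is counted from the reactant at its lowest located minimum. The step comes out with a barrier of 36.9 kcal/mol in electronic energy above the reactant at its lowest located minimum at B3LYP-D3(BJ)/def2-SVP in the gas phase. Its two ends are set apart by a reaction energy of 3.6 kcal/mol in electronic energy between the reactant and the product, each at its lowest located minimum at B3LYP-D3(BJ)/def2-SVP in the gas phase.

I keep the functional and swap the basis set, which brings me to B3LYP-D3(BJ)/def2-TZVP. Here I get a barrier of 38.2 kcal/mol in electronic energy above the reactant at its lowest located minimum at B3LYP-D3(BJ)/def2-TZVP//B3LYP-D3(BJ)/def2-SVP in the gas phase. Beside it stands a reaction energy of 3.3 kcal/mol in electronic energy between the reactant and the product, each at its lowest located minimum at B3LYP-D3(BJ)/def2-TZVP//B3LYP-D3(BJ)/def2-SVP in the gas phase. From B3LYP-D3(BJ)/def2-SVP to B3LYP-D3(BJ)/def2-TZVP//B3LYP-D3(BJ)/def2-SVP the barrier, counted from the reactant at its lowest located minimum, rises by 1.3 kcal/mol; both barriers are in electronic energy in the gas phase.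

Now I go back to the original basis set with another functional, PBE0-D3(BJ)/def2-SVP. I note a barrier of 35.3 kcal/mol in electronic energy above the reactant at its lowest located minimum at PBE0-D3(BJ)/def2-SVP//B3LYP-D3(BJ)/def2-SVP in the gas phase. The ends of the step show a reaction energy of 4.0 kcal/mol in electronic energy between the reactant and the product, each at its lowest located minimum at PBE0-D3(BJ)/def2-SVP//B3LYP-D3(BJ)/def2-SVP in the gas phase. From B3LYP-D3(BJ)/def2-SVP to PBE0-D3(BJ)/def2-SVP//B3LYP-D3(BJ)/def2-SVP the barrier, counted from the reactant at its lowest located minimum, falls by 1.6 kcal/mol; both barriers are in electronic energy in the gas phase.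

Next is M06-2X/6-31G(d). The calculation gives a barrier of 40.2 kcal/mol in electronic energy above the reactant at its lowest located minimum at M06-2X/6-31G(d)//B3LYP-D3(BJ)/def2-SVP in the gas phase. With it comes a reaction energy of 3.5 kcal/mol in electronic energy between the reactant and the product, each at its lowest located minimum at M06-2X/6-31G(d)//B3LYP-D3(BJ)/def2-SVP in the gas phase. From B3LYP-D3(BJ)/def2-SVP to M06-2X/6-31G(d)//B3LYP-D3(BJ)/def2-SVP the barrier, counted from the reactant at its lowest located minimum, rises by 3.3 kcal/mol; both barriers are in electronic energy in the gas phase.

The same functional then runs with a second basis set, M06-2X/def2-TZVP. I write down a barrier of 40.2 kcal/mol in electronic energy above the reactant at its lowest located minimum at M06-2X/def2-TZVP//B3LYP-D3(BJ)/def2-SVP in the gas phase. Beside it I write a reaction energy of 3.2 kcal/mol in electronic energy between the reactant and the product, each at its lowest located minimum at M06-2X/def2-TZVP//B3LYP-D3(BJ)/def2-SVP in the gas phase. From B3LYP-D3(BJ)/def2-SVP to M06-2X/def2-TZVP//B3LYP-D3(BJ)/def2-SVP the barrier, counted from the reactant at its lowest located minimum, rises by 3.3 kcal/mol; both barriers are in electronic energy in the gas phase.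

One level remains, ωB97X-D/def2-TZVP. It yields a barrier of 40.0 kcal/mol in electronic energy above the reactant at its lowest located minimum at ωB97X-D/def2-TZVP//B3LYP-D3(BJ)/def2-SVP in the gas phase. For the two ends I have a reaction energy of 3.1 kcal/mol in electronic energy between the reactant and the product, each at its lowest located minimum at ωB97X-D/def2-TZVP//B3LYP-D3(BJ)/def2-SVP in the gas phase. From B3LYP-D3(BJ)/def2-SVP to ωB97X-D/def2-TZVP//B3LYP-D3(BJ)/def2-SVP the barrier, counted from the reactant at its lowest located minimum, rises by 3.1 kcal/mol; both barriers are in electronic energy in the gas phase.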